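Start with the ring of five reacting atoms at the transition state, and read it off the reaction as drawn: `C/[N:5]=[N+:3](\C)[N-:1]C(=O)C(F)(F)F.CC[C:9]#[C:7]C>>CC[C:9]1=[C:7](C)[N:1](C(=O)C(F)(F)F)[N:3](C)[N:5]1C`. Which atoms are they? N1, N3 and N5 come from `C/N=[N+](\C)[N-]C(=O)C(F)(F)F`, while C7 and C9 come from the alkyne `CC#CCC`.

Take the nitrogen chain. N5 carries a methyl group and is drawn with a double bond to N3. N3 carries a methyl group of its own and the formal positive charge. N1 is joined to N3 by a single bond, carries the formal negative charge and bears the trifluoroacetyl group.

What about the other partner? C7 and C9 are the two carbons of the triple bond. C7 bears a methyl group and C9 an ethyl group, so the two ends of the alkyne differ.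

Which ends meet? Look at the product: N5 is bonded to C9, the carbon with the ethyl group, and N1 is bonded to C7, the carbon with the methyl group. So N5-C9 forms, N1-C7 forms, and these are the two new bonds. What happens to the bonds already there? N5-N3 drops to a single bond, and C9-C7 drops to a double bond. N3-N1 is drawn as a single bond on both sides of the arrow.

What do you have at the end? The product is a ring of five atoms, N1, N3, N5, C9 and C7, and no atom in it bears a formal charge. Each of the three nitrogens now has three single bonds. The methyl, ethyl and trifluoroacetyl groups are carried through unchanged as drawn. Every atom of both reactants ends in the one product.

Each number in a solvent rests on single points at the gas-phase geometries, in electronic energy at B3LYP-D3(BJ)/def2-SVP, and is set against the gas phase; the barrier is counted from the complex of the two partners; up to 0.5 kcal/mol counts as about the same. For this step the calculation gives a barrier of 14.6 kcal/mol in the gas phase. With the conductor-like model, acetonitrile raises the barrier by 2.2 kcal/mol; toluene raises it by 1.2 kcal/mol. With SMD, acetonitrile raises the barrier by 2.7 kcal/mol; toluene raises it by 1.1 kcal/mol. The conductor-like model and SMD lie within 0.5 kcal/mol of each other in the barrier, for each solvent. Charges are IAO charges. The labelled atoms are N1, N3 and N5 of the nitrogen chain and C7 and C9 of the alkyne; at them N5-C9 and N1-C7 form, N5-N3 drops to a single bond and C9-C7 drops to a double bond. Signs aside, the labelled atoms bear 0.31 e less charge at the transition state than at the reactant end of the path. Take 100 steps computed alike whose labelled atoms bear over 0.10 e less charge, signs aside, at the transition state: acetonitrile in the conductor-like model lowers the barrier in 31 of them, leaves it about the same in 35 and raises it in 34; this step is among the 34 with the higher barrier; in SMD acetonitrile raises this step's barrier.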